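Notes to self, starting from the drawing. One carbon of a four-membered carbon ring carries a methyl group and a benzyl group. The reacting carbon sits across the ring from it: `CC1(Cc2ccccc2)C[C:2](=[O+:8][O-:3])C1>>C[C@]1(Cc2ccccc2)C[C@@:2]2(C1)[O:8][O:3]2`. C2 has two ring methylene groups as neighbours and is drawn doubly bonded to O8, which has a formal plus charge. O3 hangs on O8 and has a formal minus charge.

As drawn, from left to right, this step is a closure of a carbonyl oxide to a dioxirane.

Reading the two sides against each other: C2-O3 forms and closes a ring through C2, O8 and O3. C2-O8 drops to a single bond. The drawing shows no bond breaking. Still open: how far has C2-O3 come at the saddle point? What is left of the double bond in C2-O8 there? Does the charge on C2 or O3 change on the way up? How high is the climb, and where does the step end?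

Charges are IAO charges and bond orders are Wiberg bond orders in the IAO basis, at B3LYP-D3(BJ)/def2-SVP. The optimised saddle point has C2-O3 measuring 1.97 Å at the transition state, and the new bond ends with C2-O3 measuring 1.38 Å at the product end of the path. At the saddle point the calculation shows C2-O3 with a bond order of 0.36 at the transition state and C2-O8 with a bond order of 1.37. In terms of progress, C2-O3 stands at 11% of its change in bond order. The transition state is early, and the path runs in one stage.

Now the charges, each atom beside itself. For the carbon, the computed values are C2 with a charge of 0.31 e at the reactant end of the path and C2 with a charge of 0.43 e at the transition state. For the terminal oxygen, they are O3 with a charge of -0.46 e at the reactant end of the path and O3 with a charge of -0.43 e at the transition state.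

Next, the energy. The level is ωB97M-V/def2-TZVP//B3LYP-D3(BJ)/def2-SVP in the gas phase, the energies are given in electronic energy and a barrier is counted from the minimum at the reactant end of the path, unless something else is named. In the calculation the climb comes out as a barrier that comes to 16.6 kcal/mol in electronic energy above the minimum at the reactant end of the path at ωB97M-V/def2-TZVP//B3LYP-D3(BJ)/def2-SVP in the gas phase. Does a polar continuum medium move it? At B3LYP-D3(BJ)/def2-SVP, in electronic energy, the SMD (solvation model based on density) continuum model of acetonitrile in place of the gas phase moves the barrier, counted from the reactant at its lowest located minimum, by 0.1 kcal/mol: the two values count as about the same. For the end of the step, the calculation has a reaction energy that comes to -25.4 kcal/mol in electronic energy between the minima at the two ends of the path at ωB97M-V/def2-TZVP//B3LYP-D3(BJ)/def2-SVP in the gas phase.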